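The step as drawn, `C=[C:2]=[N:6][CH:1]=[C:9]=N>>[H]/N=[C:9]1/[C:2](=C)[N:6]=[CH:1]1`, places a methylene end on C2 and a terminal nitrogen bearing hydrogen on C9. A carbon-carbon bond forms, a carbon-nitrogen single bond becomes a double bond, a carbon-carbon double bond becomes a single bond and a carbon-nitrogen double bond becomes a single bond: this step and the other members of its class, steps that start from one molecule, taken from a public data set and computed anew, share this pattern of bonds. Membership goes by the changing bonds and by which of them share an atom, not by what else the molecule bears; the largest member has 10 non-hydrogen atoms. The reactant is an open chain of six non-hydrogen atoms, built from two cumulated units that are linked by the single bond C1-N6. In one unit the methylene carbon is doubly bound to C2 and C2 is doubly bound to N6. In the other, C1 is doubly bound to C9 and C9 is doubly bound to the terminal nitrogen. C1 carries one hydrogen, whereas C2, N6 and C9 carry none. C2 and C9 are the carbons at the centres of the two units, and the chain links them through N6 and C1; they share no bond in the reactant. C9-C2 forms, and this new bond closes a four-membered ring of C9, C2, N6 and C1. C1-C9 drops to a single bond, C1-N6 rises to a double bond and N6-C2 drops to a single bond. In the product, `[H]/N=[C:9]1\[CH:1]=[N:6][C:2]1=C`, C9 now bears the ring's exocyclic imine group, C2 its exocyclic methylene group and C1 its hydrogen, while N6 bears no group outside the ring. Gas phase, electronic energies, barriers from the minimum at the reactant end of the path; the geometries come from B3LYP-D3(BJ)/def2-SVP. The barrier of this step: 36.3 kcal/mol at B3LYP/def2-SVP; 35.7 kcal/mol at B3LYP-D3(BJ)/def2-SVP; the move, -0.6 kcal/mol. Among the 289 steps of its class computed alike the median move is -0.3 kcal/mol; between -0.8 kcal/mol and +0.1 kcal/mol lie eight of ten: this step lies inside that span. A small median move, -0.3 kcal/mol: the allowance is what to mind; the barrier at B3LYP-D3(BJ)/def2-SVP of a next step computed alike is estimated by its barrier at B3LYP/def2-SVP with the class's median added, give or take 0.5 kcal/mol: it held in eight of ten or more of these steps. If nothing is added, this step's barrier at B3LYP/def2-SVP is 0.6 kcal/mol off the one at B3LYP-D3(BJ)/def2-SVP; adding the median gives 36.0 kcal/mol and leaves 0.3 kcal/mol: within the allowance. The 289 steps counted include this step.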